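`[CH2:7]1[N:2](c2nc(S(C)(=O)=O)nc(c2)Nc2ccc(c(Br)c2)F)[CH2:4][CH2:6][NH:1][CH2:3]1`

The molecule holds a pyrimidine ring, a benzene ring and a piperazine ring. An amino bridge joins the pyrimidine to the benzene ring, which carries fluorine opposite the bridge and bromine beside the fluorine. Piperazine nitrogen N2 is bonded directly to the pyrimidine, and a methylsulfonyl group sits on the pyrimidine carbon between the ring nitrogens. The structure is `[CH2:7]1[N:2](c2nc(S(C)(=O)=O)nc(c2)Nc2ccc(c(Br)c2)F)[CH2:4][CH2:6][NH:1][CH2:3]1`. No bond forms or breaks, and the start and the end share this drawing. The atoms that move are the ring atoms C7-C3-N1-C6-C4-N2. N1 carries H1 and is bonded to C3 and C6, while N2 is bonded to C4, C7 and the pyrimidine carbon. The step is a piperazine ring moving out of its chair. In the chair, H1 on N1 is axial. Behind both energies and geometries stands a neural network potential named OrbMol v2.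

The forecaster started from the familiar path of a saturated ring of this size, from a chair over a half-chair-like crest to a twist-boat, with the twist-boat partway up the climb. N2, it reasoned, carried the electron-poor pyrimidine, strongly activated by the methylsulfonyl group, and the lone pair delocalised into that ring left N2 nearly planar, with the chair partly pre-distorted and the eclipsing at the crest milder. That was taken to lower the barrier slightly and to make the twist-boat a little less costly than in the carbon analogue, although keeping the conjugation, with the aryl plane held against the neighbouring ring hydrogens, gave a small amount back. N1 bore only H1 and a small lone pair, which promised few steric penalties, and the axial H1 placed the start slightly above the best chair, trimming both numbers a little. Nitrogens in place of carbons also removed some eclipsing hydrogen contacts, while the shorter carbon-nitrogen bonds partly offset that gain. The distant bromofluoroanilino and sulfonyl groups were treated as spectators. The forecaster committed to a barrier a little under the ring's baseline and an end point partway up.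

What are the end points of the step? The ring starts as a chair and ends as a boat-like form. How does the ring's shape change along the step? The ring's puckering amplitude moves from 0.51 Å through 0.56 Å at the transition state to 0.70 Å. What happens at the ring nitrogens? The total of the bond angles around N2 moves from about 355° through 360° in the transition state to about 360°. The total of the bond angles around N1 is about 330° in the chair, 330° in the transition state and about 330° in the boat-like form. How much does the step cost? Barriers count from the starting form, as gas-phase electronic energy. The computation yields a barrier of 5.3 kcal/mol. The barrier belongs to one starting conformer. The forecast of 9.5 kcal/mol for the barrier ended up 4.2 kcal/mol too high. The potential approximates ωB97M-V with def2-TZVPD. The second minimum sits 2.7 kcal/mol above the first. The boat-like form then faces a return barrier of 2.6 kcal/mol. On the end minus the start the forecaster gave 5.0 kcal/mol, which is 2.3 kcal/mol too high. The step ends short of the other chair, which was not calculated.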